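`O=[N+]([O-])c1cccc([N:1]=[N+:5]=[N-:3])c1.COC(=O)C[C:6]#[CH:9]`

Question: how high is the barrier of this azide and alkyne step, and how far does its number differ from level to level?

On the azide, N1 carries a benzene ring with a nitro group meta to the azide, N5 is the central nitrogen and N3 the terminal one. On the alkyne, C6 bears a methylene group that leads on to a methyl ester group, and C9 carries a hydrogen. The reaction as drawn is `O=[N+]([O-])c1cccc([N:1]=[N+:5]=[N-:3])c1.COC(=O)C[C:6]#[CH:9]>>COC(=O)C[c:6]1[n:3][n:5][n:1](-c2cccc([N+](=O)[O-])c2)[cH:9]1`. Two bonds form, N1-C9 and N3-C6. The product carries a five-membered ring, with the nitrophenyl ring on N1 and the ester side chain on C6. The step drawn here, read from left to right, is a 1,3-dipolar cycloaddition of an azide to an alkyne.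

The saddle point and the minima on both sides were optimised at B3LYP-D3(BJ)/def2-SVP, and every other level here is a single point on those structures. Here the level is B3LYP-D3(BJ)/def2-SVP in the gas phase, energies are told in electronic energy and a barrier is measured from the separated molecules, save where something else is named. How high is the saddle point at the level of its own optimisation? The calculation finds a barrier that comes to 13.6 kcal/mol above the separated molecules, in electronic energy at B3LYP-D3(BJ)/def2-SVP in the gas phase. The step as a whole has a reaction energy of -74.9 kcal/mol between the separate, relaxed molecules of the two sides, in electronic energy at B3LYP-D3(BJ)/def2-SVP in the gas phase.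

What do the other levels give, taking the same functional name first, with another basis set? On those geometries the step comes out with a barrier that comes to 12.2 kcal/mol above the separated molecules, in electronic energy at B3LYP-D3(BJ)/6-31G(d)//B3LYP-D3(BJ)/def2-SVP in the gas phase. For the two sides the same geometries give a reaction energy of -76.5 kcal/mol between the separate, relaxed molecules of the two sides, in electronic energy at B3LYP-D3(BJ)/6-31G(d)//B3LYP-D3(BJ)/def2-SVP in the gas phase. Going from B3LYP-D3(BJ)/def2-SVP to B3LYP-D3(BJ)/6-31G(d)//B3LYP-D3(BJ)/def2-SVP, in electronic energy in the gas phase, lowers the barrier, counted from the separated molecules, by 1.4 kcal/mol.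

What happens with a new functional name on the basis set of the optimisation? On the same geometries the step now has a barrier that comes to 18.0 kcal/mol above the separated molecules, in electronic energy at ωB97X-D/def2-SVP//B3LYP-D3(BJ)/def2-SVP in the gas phase, and beside it stands a reaction energy of -81.3 kcal/mol between the separate, relaxed molecules of the two sides, in electronic energy at ωB97X-D/def2-SVP//B3LYP-D3(BJ)/def2-SVP in the gas phase. Going from B3LYP-D3(BJ)/def2-SVP to ωB97X-D/def2-SVP//B3LYP-D3(BJ)/def2-SVP, in electronic energy in the gas phase, raises the barrier, counted from the separated molecules, by 4.4 kcal/mol.

And with that functional name on another basis set? On those geometries the step shows a barrier that comes to 21.4 kcal/mol above the separated molecules, in electronic energy at ωB97X-D/def2-TZVP//B3LYP-D3(BJ)/def2-SVP in the gas phase. For the two sides the same geometries yield a reaction energy of -73.5 kcal/mol between the separate, relaxed molecules of the two sides, in electronic energy at ωB97X-D/def2-TZVP//B3LYP-D3(BJ)/def2-SVP in the gas phase. Going from B3LYP-D3(BJ)/def2-SVP to ωB97X-D/def2-TZVP//B3LYP-D3(BJ)/def2-SVP, in electronic energy in the gas phase, raises the barrier, counted from the separated molecules, by 7.8 kcal/mol.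

One level remains: what does it give? On the same geometries the step has a barrier that comes to 19.6 kcal/mol above the separated molecules, in electronic energy at ωB97M-V/def2-TZVP//B3LYP-D3(BJ)/def2-SVP in the gas phase. The two sides are then separated by a reaction energy of -74.7 kcal/mol between the separate, relaxed molecules of the two sides, in electronic energy at ωB97M-V/def2-TZVP//B3LYP-D3(BJ)/def2-SVP in the gas phase. Going from B3LYP-D3(BJ)/def2-SVP to ωB97M-V/def2-TZVP//B3LYP-D3(BJ)/def2-SVP, in electronic energy in the gas phase, raises the barrier, counted from the separated molecules, by 6.0 kcal/mol.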